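`CC(C)/[CH:7]=[S+:5]/[O-:1].C/[CH:4]=[CH:2]\C(F)(F)F>>CC(C)[C@H:7]1[S:5][O:1][C@@H:2](C(F)(F)F)[C@H:4]1C`

`CC(C)/[CH:7]=[S+:5]/[O-:1].C/[CH:4]=[CH:2]\c1ccoc1>>CC(C)[C@H:7]1[S:5][O:1][C@@H:2](c2ccoc2)[C@H:4]1C`

Read from left to right, both reactions drawn here are of one class: each is a 1,3-dipolar cycloaddition of a sulfine (a thiocarbonyl oxide) to an alkene.

The single change between the two structures is the group on C2: the trifluoromethyl member carries a trifluoromethyl group there, and the 3-furyl member a 3-furyl group, a five-membered ring with one oxygen atom, joined to C2 through a ring carbon that has no bond to that oxygen. The sulfine is identical in both reactions: C7 bears an isopropyl group and one hydrogen and is double-bonded to S5, which carries a formal positive charge, and O1 on S5 carries a formal negative charge. In the alkene, C4 and C2 share the double bond, and the methyl group on C4 stands cis to the group on C2. Two bonds form in each reaction, C7-C4 and O1-C2, while C7-S5 and C4-C2 each drop to a single bond; no bond is drawn as broken. The changed group sits directly on C2, an atom of a new bond. Each product is an uncharged, saturated five-membered ring of C7, S5, O1, C2 and C4, with sulfur bonded to oxygen; it keeps the isopropyl group on C7, the methyl group on C4 and the varied group on C2, and these three ring carbons have defined configurations as drawn.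

Either member's barrier starts from the separated molecules; which barrier is the lower is said only for gaps over 1.0 kcal/mol; all barriers here are electronic energies in the gas phase; no structure is optimised anew for either level: the geometries are those of B3LYP-D3(BJ)/def2-SVP.

At B3LYP-D3(BJ)/def2-SVP the barrier is 8.9 kcal/mol for the trifluoromethyl member and 7.9 kcal/mol for the 3-furyl member: the two lie 1.0 kcal/mol apart, too close to call.

At B3LYP-D3(BJ)/def2-TZVP one finds a barrier of 19.7 kcal/mol for the trifluoromethyl member and of 16.2 kcal/mol for the 3-furyl member, a gap of 3.5 kcal/mol with the 3-furyl member as the lower.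

From B3LYP-D3(BJ)/def2-SVP to B3LYP-D3(BJ)/def2-TZVP the trifluoromethyl member's barrier moves by +10.8 kcal/mol and the 3-furyl member's by +8.3 kcal/mol; the gap, the 3-furyl member's barrier less the trifluoromethyl member's, goes from -1.0 kcal/mol to -3.5 kcal/mol: a move of 2.5 kcal/mol.

Among 436 counted pairs that 356 reactions of the class form, a barrier's move has a median size of 9.1 kcal/mol, a gap's move one of 0.9 kcal/mol, and eight of ten gaps move by no more than 1.5 kcal/mol; among the 297 pairs with a called gap at B3LYP-D3(BJ)/def2-SVP the order is the same at B3LYP-D3(BJ)/def2-TZVP for 243, the other way round for none and too close to call for 54; the count holds this pair too.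

If a further pair of this class is in question, the gap at B3LYP-D3(BJ)/def2-SVP carries over to B3LYP-D3(BJ)/def2-TZVP as it is, within 1.5 kcal/mol in eight cases of ten; a barrier by itself moves by 9.1 kcal/mol in the median, at least twice as far as a gap (0.9 kcal/mol); how true either level is lies outside these numbers.

For this pair the gap's move is 2.5 kcal/mol: beyond the 1.5 kcal/mol of eight in ten; too close to call at B3LYP-D3(BJ)/def2-SVP, the pair's order is called at B3LYP-D3(BJ)/def2-TZVP: the 3-furyl member has the lower barrier.

How often such an estimate holds was counted on some computed cases of the class; for further cases it may hold less often.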